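Let us put the step on the board: `[CH:3]#[N+:8][NH-:5].COc1cccc([C:6]#[C:1]C)c1>>COc1cccc(-[c:6]2[nH:5][n:8][cH:3][c:1]2C)c1`. Two bonds have to be made, C3-C1 and N5-C6, and no bond on the board breaks outright. C3 and N5 are the two ends of the chain C3, N8, N5, and each end carries one hydrogen. C1 holds the methyl group and C6 holds the methoxyphenyl ring, so C3 goes to the carbon with the methyl group and N5 goes to the carbon with the ring. The atoms C3, N8, N5, C6 and C1 then make up a new five-membered ring. The triple bonds C3-N8 and C1-C6 of the drawing remain as bonds inside it.

The step drawn here, read from left to right, is a 1,3-dipolar cycloaddition of a nitrile imine to an alkyne.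

How high is the saddle point on the way to that ring? When we say "the barrier", which number do we mean? How far does it move when we change the kind of energy, and how far when we change the level? And where does the step end?

We need a convention on the board before we write any energy: unless the sentence names something else, read every energy as electronic energy at ωB97M-V/def2-TZVP on geometries from B3LYP-D3(BJ)/def2-SVP in the gas phase and every barrier as measured from the separated molecules. Our starting point is then a barrier of 11.1 kcal/mol at ωB97M-V/def2-TZVP//B3LYP-D3(BJ)/def2-SVP in the gas phase, in electronic energy, above the separated molecules.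

Now we go through the kinds of energy, one at a time. Zero-point energy brings us to a barrier of 12.2 kcal/mol at ωB97M-V/def2-TZVP//B3LYP-D3(BJ)/def2-SVP in the gas phase, in electronic energy with zero-point energy, above the separated molecules. Enthalpy comes next, with a barrier of 11.7 kcal/mol at ωB97M-V/def2-TZVP//B3LYP-D3(BJ)/def2-SVP in the gas phase, in enthalpy, above the separated molecules. The free energy of the same saddle point gives us a barrier of 24.2 kcal/mol at ωB97M-V/def2-TZVP//B3LYP-D3(BJ)/def2-SVP in the gas phase, in free energy (harmonic, 1 atm), above the separated molecules.

The soft vibrations deserve a word here. The treatment of low modes after Grimme gives each vibration an entropy between that of a harmonic oscillator and that of a free rotor, closer to the rotor the softer the vibration, and it leaves zero-point energy and enthalpy harmonic. With that treatment we write a barrier of 24.4 kcal/mol at ωB97M-V/def2-TZVP//B3LYP-D3(BJ)/def2-SVP in the gas phase, in free energy (low modes after Grimme, 1 atm), above the separated molecules. A change of standard state brings a barrier of 22.3 kcal/mol at ωB97M-V/def2-TZVP//B3LYP-D3(BJ)/def2-SVP in the gas phase, in free energy (harmonic, 1 M), above the separated molecules and a barrier of 22.5 kcal/mol at ωB97M-V/def2-TZVP//B3LYP-D3(BJ)/def2-SVP in the gas phase, in free energy (low modes after Grimme, 1 M), above the separated molecules.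

Next we hold the geometries still and change the method behind the energies. In the calculation, on the geometries optimised at B3LYP-D3(BJ)/def2-SVP, the saddle point's and those of the minima on both sides, the barrier in electronic energy above the separated molecules in the gas phase comes to 8.0 kcal/mol at B3LYP-D3(BJ)/def2-SVP, 10.7 kcal/mol at M06-2X/6-311+G(d,p), 9.4 kcal/mol at M06-2X/6-31G(d), 9.5 kcal/mol at PBE0-D3(BJ)/def2-TZVP and 11.1 kcal/mol at ωB97M-V/def2-TZVP. Set against B3LYP-D3(BJ)/def2-SVP, M06-2X/6-311+G(d,p)//B3LYP-D3(BJ)/def2-SVP raises the barrier, counted from the separated molecules, by 2.7 kcal/mol; both barriers are in electronic energy in the gas phase. In the same way, set against B3LYP-D3(BJ)/def2-SVP, M06-2X/6-31G(d)//B3LYP-D3(BJ)/def2-SVP raises the barrier, counted from the separated molecules, by 1.4 kcal/mol; both barriers are in electronic energy in the gas phase. The third comparison reads alike: set against B3LYP-D3(BJ)/def2-SVP, PBE0-D3(BJ)/def2-TZVP//B3LYP-D3(BJ)/def2-SVP raises the barrier, counted from the separated molecules, by 1.5 kcal/mol; both barriers are in electronic energy in the gas phase.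

The continuum media go on the board last. At B3LYP-D3(BJ)/def2-SVP, in electronic energy, a conductor-like polarizable continuum model of toluene in place of the gas phase raises the barrier, counted from the separated molecules, by 1.5 kcal/mol, and at B3LYP-D3(BJ)/def2-SVP, in electronic energy, the SMD (solvation model based on density) continuum model of toluene in place of the gas phase moves the barrier, counted from the separated molecules, by 0.9 kcal/mol: the two values count as about the same. For the second medium, at B3LYP-D3(BJ)/def2-SVP, in electronic energy, a conductor-like polarizable continuum model of acetonitrile in place of the gas phase raises the barrier, counted from the separated molecules, by 2.6 kcal/mol, and at B3LYP-D3(BJ)/def2-SVP, in electronic energy, the SMD (solvation model based on density) continuum model of acetonitrile in place of the gas phase raises the barrier, counted from the separated molecules, by 1.9 kcal/mol.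

That leaves the end of the step. We write down a reaction energy of -99.0 kcal/mol at B3LYP-D3(BJ)/def2-SVP in the gas phase, in electronic energy, between the minima at the two ends of the path. The step has a reaction energy of -102.9 kcal/mol at ωB97M-V/def2-TZVP//B3LYP-D3(BJ)/def2-SVP in the gas phase, in electronic energy, between the minima at the two ends of the path.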